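Which bonds change in `C[N:4]1[C:7](=O)[CH2:1][C@@H:9]1c1cccc(C#N)c1>>C[N:4]=[C:7]=O.N#Cc1cccc([CH:9]=[CH2:1])c1`, and what margin is to be kept on the barrier of a further reaction of its class?

In the reactant `C[N:4]1[C:7](=O)[CH2:1][C@@H:9]1c1cccc(C#N)c1`, N4 carries a methyl group and C7 carries a carbonyl oxygen. C1 is a methylene group with two hydrogens, set between C7 and C9. C9 carries one hydrogen and a benzene ring, and that ring has a cyano group meta to the point of attachment. C9 is the one stereocentre of the molecule. These four atoms are joined in a four-membered ring that runs N4, C7, C1, C9 and back to N4.

As drawn, from left to right, this step is a [2+2] cycloreversion of a beta-lactam to an alkene and an isocyanate.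

All four ring bonds are single as drawn, and each of them changes. They fall into two opposite pairs. The first pair is C1-C7, which joins the methylene carbon to the carbonyl carbon, and C9-N4, which joins the ring nitrogen to the carbon that bears the benzene ring. C1-C7 breaks, and C9-N4 breaks. The second pair is C1-C9 and N4-C7. C1-C9 rises to a double bond, and N4-C7 rises to a double bond. The bonds to the methyl group, the carbonyl oxygen, the hydrogens and the benzene ring are the same on both sides of the arrow.

One molecule gives two. In `C[N:4]=[C:7]=O`, C7 bears a double bond to N4 and a double bond to its oxygen, and N4 has two neighbours, C7 and the methyl carbon. In `[CH2:1]=[CH:9]c1cccc(C#N)c1`, C1 is a methylene end, double-bonded to C9, and C9 bears one hydrogen and the benzene ring with its cyano group.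

In this class one molecule passes through the saddle point; level, geometries and harmonic frequencies: B3LYP-D3(BJ)/def2-SVP; an ideal gas, 298.15 K, 1 atm; barriers count from the reactant at its lowest located minimum.

The Gibbs free energy of activation is the electronic barrier plus the changes in zero-point energy and thermal enthalpy, plus the entropy term, which is minus the temperature times the change in entropy.

This reaction's barrier: 49.9 kcal/mol in electronic energy, 47.8 kcal/mol in free energy; the correction is -2.1 kcal/mol.

In the 43 reactions counted for this class the median correction is -3.8 kcal/mol, four in five from -4.8 kcal/mol to -2.3 kcal/mol; here it lies over that range.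

A margin of 1.5 kcal/mol around the electronic barrier less 3.8 kcal/mol took in at least four in five of these reactions: keep it for a further reaction.

Here: 46.1 kcal/mol with the median correction, 47.8 kcal/mol by the calculation: 1.7 kcal/mol apart, outside the margin.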